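`N/[C:9]([CH:7]=O)=[C:5](\N)[CH:4]=O`

At the saddle point the reacting atoms C4, C5, C9 and C7 form a ring of four atoms, and every bond that changes in this step lies in that ring. The reactant `N/[C:9]([CH:7]=O)=[C:5](\N)[CH:4]=O` is an alkene. C5 and C9 are the two carbons of its double bond, each of them carries an amino group, and each carries a formyl group: C4 is the formyl carbon on C5, C7 is the formyl carbon on C9. The whole step reads `N/[C:9]([CH:7]=O)=[C:5](\N)[CH:4]=O>>N[C:9]#[C:5]N.O=[CH:7][CH:4]=O`.

Reading the drawn structures forward, the two formyl carbons are not bonded to each other in the reactant, while in the product `O=[CH:7][CH:4]=O` they are joined. C4-C7 therefore forms. Each formyl carbon must leave its alkene carbon: C5-C4 breaks and C9-C7 breaks. What remains of the alkene is `N[C:9]#[C:5]N`, in which C5 and C9 keep their amino groups and are drawn with a triple bond between them. One molecule thus gives two.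

The saddle point and the minima on both sides of it were optimised at B3LYP-D3(BJ)/def2-SVP in the gas phase. Every other level named below is a single point on those same structures. Two questions are open. How high is the barrier for exchanging these bonds within the ring? How does that number differ when the level is changed?

An energy convention is needed now: unless something else is named, an energy here is an electronic energy at B3LYP-D3(BJ)/def2-SVP in the gas phase, and a barrier is counted from the minimum at the reactant end of the path.

The shifts come ahead of the barriers themselves. The dispersion term is taken by itself: at B3LYP-D3(BJ)/def2-SVP, in electronic energy, the D3(BJ) dispersion term moves the barrier, counted from the minimum at the reactant end of the path, by 0.2 kcal/mol, which counts as about the same. Next in the order of the levels' names comes a change of both functional and basis set: set against B3LYP-D3(BJ)/def2-SVP, M06-2X/def2-TZVP//B3LYP-D3(BJ)/def2-SVP moves the barrier, counted from the minimum at the reactant end of the path, by 0.1 kcal/mol, which counts as about the same, both in electronic energy in the gas phase. For the remaining level, set against B3LYP-D3(BJ)/def2-SVP, ωB97M-V/def2-TZVP//B3LYP-D3(BJ)/def2-SVP lowers the barrier, counted from the minimum at the reactant end of the path, by 1.4 kcal/mol, both in electronic energy in the gas phase.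

What does the fragmentation cost between its two end minima? The geometry's own level yields a reaction energy of 54.2 kcal/mol in electronic energy between the minima at the two ends of the path at B3LYP-D3(BJ)/def2-SVP in the gas phase. The single point with the dispersion term left out has a reaction energy of 54.2 kcal/mol in electronic energy between the minima at the two ends of the path at B3LYP/def2-SVP//B3LYP-D3(BJ)/def2-SVP in the gas phase. The next single point comes out as a reaction energy of 50.0 kcal/mol in electronic energy between the minima at the two ends of the path at M06-2X/def2-TZVP//B3LYP-D3(BJ)/def2-SVP in the gas phase. The final one returns a reaction energy of 52.5 kcal/mol in electronic energy between the minima at the two ends of the path at ωB97M-V/def2-TZVP//B3LYP-D3(BJ)/def2-SVP in the gas phase.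

That leaves the height of the saddle point itself, level by level: the barrier in electronic energy above the minimum at the reactant end of the path in the gas phase, always with the saddle point and the minima on both sides as optimised at B3LYP-D3(BJ)/def2-SVP, comes to 93.6 kcal/mol at B3LYP-D3(BJ)/def2-SVP, 93.4 kcal/mol at B3LYP/def2-SVP, 93.5 kcal/mol at M06-2X/def2-TZVP and 92.3 kcal/mol at ωB97M-V/def2-TZVP.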